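`O=[C:8]=[C:4](Cl)Cl.CC(C)(C)[C:2]#[CH:9]`

Which bonds have to be made and which broken among C2, C4, C8 and C9? You can read them off this drawing: `O=[C:8]=[C:4](Cl)Cl.CC(C)(C)[C:2]#[CH:9]>>CC(C)(C)[C:2]1=[CH:9][C:4](Cl)(Cl)[C:8]1=O`. As drawn, from left to right, this step is a [2+2] cycloaddition of a ketene with an alkyne to a cyclobutenone.

Take the left side one molecule at a time. The ketene is `O=[C:8]=[C:4](Cl)Cl`, and the bond to watch in it is C4-C8, a carbon-carbon double bond. The alkyne is `CC(C)(C)[C:2]#[CH:9]`, and the bond to watch in it is the triple bond C2-C9.

What stands on these four carbons? C4 carries two chlorine atoms, and C8 carries the ketene's oxygen. C2 carries a tert-butyl group, and C9 carries a single hydrogen atom.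

Now the right side, which is one molecule: `CC(C)(C)[C:2]1=[CH:9][C:4](Cl)(Cl)[C:8]1=O`. Its ring has four members, and all four come from the two double-counted reactant bonds you have just met, two carbons from the ketene and two from the alkyne.

What is new here? C4-C9 forms, and C8-C2 forms. What is gone? You can look for a pair of atoms that comes apart, and you will find none in the drawing. C4-C8 drops to a single bond. C2-C9 drops from a triple bond to a double bond.

Count the molecules as well: you have two on the left and one on the right.

In this class two molecules become one; for both reaction energies the reactant side's energy is taken off the product side's: a difference between the separate, relaxed molecules of the two sides; a single level serves throughout, B3LYP-D3(BJ)/def2-SVP in the gas phase, for geometries and harmonic frequencies too. The correction of this step is +3.5 kcal/mol: its reaction energy is -59.2 kcal/mol in electronic energy and -55.7 kcal/mol with zero-point energy. Every vibration keeps some energy even at absolute zero, its zero-point energy; one molecule made from two has more vibrations than the two had together. Over all 22,029 computed steps in which two molecules become one, whatever their class, none larger than 28 non-hydrogen atoms, around a median of +4.5 kcal/mol, four in five of the corrections lie from +3.4 kcal/mol to +5.6 kcal/mol; without a class to go by, the estimate is the electronic reaction energy plus 4.5 kcal/mol, give or take 1.1 kcal/mol. That margin comes from the classes counted, most of them cycloadditions, and holds less often outside them. In this class by itself 76 steps are counted: a median correction of +4.0 kcal/mol, with four in five from +3.5 kcal/mol to +5.2 kcal/mol; this step lies at the lower end of that range. For a further step of the class: add 4.0 kcal/mol to its electronic reaction energy to obtain the one with zero-point energy; margin 1.2 kcal/mol, as far as that range reaches from the median; the margins told here describe the correction's spread, not the reaction energy's accuracy. On this step, by the count of molecules alone, -59.2 kcal/mol plus 4.5 kcal/mol gives -54.7 kcal/mol, 1.0 kcal/mol from the computed -55.7 kcal/mol: inside the count's margin of 1.1 kcal/mol. The class's rule on this step: -59.2 kcal/mol plus 4.0 kcal/mol gives -55.2 kcal/mol, 0.5 kcal/mol from the computed -55.7 kcal/mol, inside the class's margin of 1.2 kcal/mol; here the class's rule comes nearer.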